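How far does the carbon-bromine bond have to stretch in this step, and what does that cost? Here is the step as drawn: `c1(CNC(=O)c2nn3[C@@H](C(C)C)CN(C)C(c3[c:2]2[O-:6])=O)ccc(F)cc1.C=C[CH2:9][Br:3]>>c1(nn2[C@H](CN(C(c2[c:2]1[O:6][CH2:9]C=C)=O)C)C(C)C)C(NCc1ccc(cc1)F)=O.[Br-:3]`

As drawn, the step is a substitution of halide by an aryloxide.

Read the left side carefully. The substrate is a five-membered ring with two neighbouring nitrogens, fused to a six-membered ring that holds an amide carbonyl. O6 sits on ring carbon C2 and bears the formal negative charge. The two ring carbons beside C2 each carry a carbonyl group: one belongs to the side-chain amide with the fluorobenzyl group, the other to the six-membered ring. In the allyl bromide, C9 is a methylene carbon with Br3 on one side and the vinyl group on the other. Comparing the two sides of the drawing, O6-C9 forms and C9-Br3 breaks.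

So what does the transition state look like? How long are these two bonds there, how close to a straight line do the three reacting atoms stand, and which partner gives electrons?

Take the reactant side: the allyl bromide has C9-Br3 of length 1.99 Å at the path's start. The saddle point shows 2.00 Å for O6-C9 and 2.55 Å for C9-Br3 in the transition state. On the other side of the drawing, the product has O6-C9 of length 1.45 Å at the product end of the path. The three atoms around the reacting carbon make an angle O6-C9-Br3 of 164° at the saddle.

How much bonding is there across those two contacts? Wiberg bond orders and charges were taken from GFN2-xTB. The computed saddle point has an O6-C9 bond order of 0.32 in the transition structure and a C9-Br3 bond order of 0.42. The bond joining the oxygen to the ring comes in with a C2-O6 bond order of 1.30.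

Which partner gives electrons to the other? The substrate has given up charge at the transition state, and the allyl bromide has taken up charge at the saddle point.

That leaves the cost of the step.

The neural network potential OrbMol v2 produced both geometries and energies.

For the energy, the zero is the two partners' complex, with gas-phase electronic energy, unless said otherwise. For this step the calculation finds a 14.4 kcal/mol barrier. The path started from a single initial conformer. The potential stands in for ωB97M-V in def2-TZVPD.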